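Start with the bonds in this step, and keep the drawing in front of you: `C/[CH:3]=[S+:6]/[O-:7].CC(=O)[C:1]1=[CH:5]CCCC1>>CC(=O)[C@@:1]12CCCC[C@@H:5]1[O:7][S:6][C@@H:3]2C`. Two bonds have to be made, C3-C1 and O7-C5. C3-S6 drops to a single bond. C1-C5 drops to a single bond as well.

Now read the two partners, one at a time. In the left-hand partner, C3 carries a methyl group and one hydrogen and is double-bonded to S6. S6 bears a formal positive charge, and O7, bonded to S6, bears a formal negative charge. So you have three atoms in a row, and the two ends of that row, C3 and O7, are the atoms that form the new bonds. The right-hand partner holds a six-membered ring of carbons. C1 and C5 are the two ring carbons joined by the double bond. C1 also carries the acetyl group, and C5 carries one hydrogen. Now cross the arrow. There a new five-membered ring stands fused to the six-membered one. Walk around it and you meet C1, C5, O7, S6 and C3. The acetyl group stays on C1, and the methyl group stays on C3.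

As drawn, from left to right, this step is a 1,3-dipolar cycloaddition of a sulfine (a thiocarbonyl oxide) to an alkene. The ring that holds the reacting double bond sits under the dipole's middle atom, and the group on that ring's reacting carbon points away from that atom.

Everything from here on comes from the calculation. For all of it, barriers are counted from the complex of the two partners; unless something else is named they are given in electronic energy, in the gas phase, at B3LYP-D3(BJ)/def2-SVP. For the bonds, charges are IAO charges and bond orders are Wiberg bond orders in the IAO basis.

Fix your eye on the pairs that have to join, C3 with C1 and O7 with C5. In the calculation, at 26% of the stretch of the path in which the bonds change the electronic energy at B3LYP-D3(BJ)/def2-SVP in the gas phase is 14.7 kcal/mol above the complex of the two partners, with C3-C1 at 2.55 Å (bond order 0.12), O7-C5 at 2.27 Å (0.17).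

So how high is the barrier? The calculation finds a barrier in electronic energy above the complex of the two partners at B3LYP-D3(BJ)/def2-SVP in the gas phase that comes to 19.7 kcal/mol. Beside it stands a barrier in electronic energy above the complex of the two partners at ωB97M-V/def2-TZVP//B3LYP-D3(BJ)/def2-SVP in the gas phase that comes to 27.7 kcal/mol.

And where does the transition state lie? The transition state comes at 49% of the stretch of the path in which the bonds change. How far have the bond changes come at that point? Judged by how far the bond changes have come at the transition state, 40% on average (under 40% early, over 60% late), the transition state is central; the per cent of the stretch says where it lies on the way, which is another measure. The path has a single stage.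

Look again at C3-C1 and O7-C5, the two new bonds. Then at 98% of the stretch of the path in which the bonds change the electronic energy at B3LYP-D3(BJ)/def2-SVP in the gas phase is 11.0 kcal/mol below the complex of the two partners, with C3-C1 at 1.72 Å (bond order 0.88), O7-C5 at 1.48 Å (0.92). At 98% of that stretch the path is not yet at its end: the energy there lies 13.3 kcal/mol above the minimum at the product end of the path. For the whole step, the computed result is a -24.3 kcal/mol reaction energy in electronic energy between the minima at the two ends of the path at B3LYP-D3(BJ)/def2-SVP in the gas phase. A basis as small as def2-SVP describes oxidised sulfur poorly. With the geometries unchanged, a better level, ωB97M-V/def2-TZVP, gives this step a reaction energy of -20.0 kcal/mol.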